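Exam question: for the step below, follow the reacting bonds from the reactant end to the product end, and give the barrier.

The step as drawn is `Fc1ccc([C:5]#[CH:2])cc1.C[S:7][OH:4]>>C[S@:7]([C:5](c1ccc(F)cc1)=[CH2:2])=[O:4]`. On the left, C5 is the inner alkyne carbon and carries the fluorophenyl ring, with the fluorine para on that six-membered ring. C2 is the terminal alkyne carbon and carries a hydrogen of its own. In the other partner, S7 carries a methyl group and O4, and O4 carries H4. On the right, C5 carries the fluorophenyl ring and S7, while C2 is a methylene end, made up of its original hydrogen and H4. The methyl group stays on S7, and O4 stays on S7 as well, now with a double bond to the sulfur. Two bonds form, C2-H4 and C5-S7, and one breaks, O4-H4. C2-C5 is drawn as a triple bond on the left and as a double bond on the right. The five centres are C2, C5, S7, O4 and H4. The step drawn here, read from left to right, is a syn addition of a sulfenic acid to an alkyne over five centres, giving the vinyl sulfoxide.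

In the account of the path, what follows is electronic energy at B3LYP-D3(BJ)/def2-SVP in the gas phase, with each barrier counted from the complex of the two partners, wherever nothing else is named. For the bonds, the charges are IAO charges and the bond orders are of Wiberg's kind, in the IAO basis.

The atoms to look at are H4, with its neighbours O4 and C2, and the pair C5 and S7. In the calculation, 3% of the way along the stretch of the path in which the bonds change, the electronic energy at B3LYP-D3(BJ)/def2-SVP in the gas phase lies 7.1 kcal/mol above the complex of the two partners; C2-H4 measures 1.89 Å (bond order 0.07), C5-S7 measures 2.82 Å (0.06), O4-H4 measures 0.99 Å (0.79).

Where does the transition state lie? The transition state comes at 50% of the stretch of the path in which the bonds change. And how does it rate by its bond changes? Judged by how far the bond changes have come, the transition state is early. How high is this saddle point? The calculation gives a barrier that comes to 15.7 kcal/mol above the complex of the two partners, in electronic energy at B3LYP-D3(BJ)/def2-SVP in the gas phase. Beside it stands a barrier that comes to 19.6 kcal/mol above the complex of the two partners, in electronic energy at ωB97M-V/def2-TZVP//B3LYP-D3(BJ)/def2-SVP in the gas phase.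

Do the two bonds to H4 change together, or one after the other? Along the path O4-H4 and C2-H4 change together. And which of these two has come further at the transition state? O4-H4 and C2-H4 are about equally far along at the transition state. At what point of the stretch has each of the three drawn bonds made half of its change? O4-H4 has made half of its change by 52% of the stretch of the path in which the bonds change; C2-H4 has made half of its change by 53% of that stretch; C5-S7 has made half of its change by 53% of that stretch. Along the path the bonds change in one stage.

The same three bonds come up again next: O4-H4, C2-H4 and C5-S7. In the computed path, 76% of the way along the stretch of the path in which the bonds change, the electronic energy at B3LYP-D3(BJ)/def2-SVP in the gas phase lies 0.5 kcal/mol above the complex of the two partners; C2-H4 measures 1.12 Å (bond order 0.83), C5-S7 measures 2.22 Å (0.62), O4-H4 measures 1.73 Å (0.10). The path goes on beyond the point at 76% of that stretch: the energy there is still 17.8 kcal/mol above the minimum at the product end of the path. The step as drawn has a reaction energy of -17.3 kcal/mol between the minima at the two ends of the path, in electronic energy at B3LYP-D3(BJ)/def2-SVP in the gas phase.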